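`CC(C)[S:7][O:9][CH2:8][C:3]#[C:5]c1ccco1`

Start with the groups. S7 carries an isopropyl group and is bonded to O9. O9 sits on C8, a methylene carbon, and C8 is joined to C3 of a triple bond. The other alkyne carbon, C5, carries a furan ring. The full reaction as drawn: `CC(C)[S:7][O:9][CH2:8][C:3]#[C:5]c1ccco1>>CC(C)[S@@:7](=[O:9])[C:5](c1ccco1)=[C:3]=[CH2:8]`.

The step drawn here, read from left to right, is a [2,3]-sigmatropic rearrangement of a propargylic sulfenate to an allenyl sulfoxide.

Bookkeeping from the drawing: C5-S7 forms and C8-O9 breaks. C3-C8 rises to a double bond, O9-S7 rises to a double bond, and C5-C3 drops from triple to double. S7, O9, C8, C3 and C5 make up the ring of five atoms at the transition state.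

What should the energy look like from the structures alone? The forecaster reasoned that a weak sulfur-oxygen single bond would give way to the strong sulfur-oxygen double bond of a sulfoxide. It judged the change from alkyne to allene to be cheap. It expected the furan ring and the sulfinyl group on C5 to stabilise the product. The forecaster concluded that the step should be exothermic. For the climb, the forecaster thought that sulfur should bond readily to a carbon of the triple bond. It pictured the sulfenate oxygen as a good leaving partner. It assumed the ring of five atoms would be easy to reach. It reasoned that the furan ring should make C5 a slightly poorer acceptor for the incoming sulfur, and that this would raise the barrier.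

On to the climb itself. Unless something else is named, barriers are counted from the minimum at the reactant end of the path and given in electronic energy, in the gas phase, at ωB97M-V/def2-TZVP//B3LYP-D3(BJ)/def2-SVP. The calculation gives a 20.1 kcal/mol barrier in electronic energy above the minimum at the reactant end of the path at ωB97M-V/def2-TZVP//B3LYP-D3(BJ)/def2-SVP in the gas phase. The blind forecast of 18.0 kcal/mol for the barrier in electronic energy above the minimum at the reactant end of the path at ωB97M-V/def2-TZVP//B3LYP-D3(BJ)/def2-SVP in the gas phase was 2.1 kcal/mol too low.

The saddle point stays one structure from here on; only the energy quoted for it changes. The first correction brings the step to an 18.7 kcal/mol barrier in electronic energy with zero-point energy above the minimum at the reactant end of the path at ωB97M-V/def2-TZVP//B3LYP-D3(BJ)/def2-SVP in the gas phase. Going from electronic energy to electronic energy with zero-point energy at B3LYP-D3(BJ)/def2-SVP in the gas phase lowers the barrier, counted from the minimum at the reactant end of the path, by 1.4 kcal/mol. Next on the list stands an 18.3 kcal/mol barrier in enthalpy above the minimum at the reactant end of the path at ωB97M-V/def2-TZVP//B3LYP-D3(BJ)/def2-SVP in the gas phase. Going from electronic energy to enthalpy at B3LYP-D3(BJ)/def2-SVP in the gas phase lowers the barrier, counted from the minimum at the reactant end of the path, by 1.8 kcal/mol. Moving on, the saddle point carries a 20.5 kcal/mol barrier in free energy (harmonic, 1 atm) above the minimum at the reactant end of the path at ωB97M-V/def2-TZVP//B3LYP-D3(BJ)/def2-SVP in the gas phase. Going from electronic energy to free energy (harmonic, 1 atm) at B3LYP-D3(BJ)/def2-SVP in the gas phase moves the barrier, counted from the minimum at the reactant end of the path, by 0.4 kcal/mol: the two values count as about the same. Treating the low modes differently leaves a 19.6 kcal/mol barrier in free energy (low modes after Grimme, 1 atm) above the minimum at the reactant end of the path at ωB97M-V/def2-TZVP//B3LYP-D3(BJ)/def2-SVP in the gas phase. Going from electronic energy to free energy (low modes after Grimme, 1 atm) at B3LYP-D3(BJ)/def2-SVP in the gas phase moves the barrier, counted from the minimum at the reactant end of the path, by 0.5 kcal/mol: the two values count as about the same.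

The standard state is the reference pressure or concentration that a free energy is quoted for, and for a dissolved species it is a fixed concentration of solute. Switching that reference, the step shows a 20.5 kcal/mol barrier in free energy (harmonic, 1 M) above the minimum at the reactant end of the path at ωB97M-V/def2-TZVP//B3LYP-D3(BJ)/def2-SVP in the gas phase and a 19.6 kcal/mol barrier in free energy (low modes after Grimme, 1 M) above the minimum at the reactant end of the path at ωB97M-V/def2-TZVP//B3LYP-D3(BJ)/def2-SVP in the gas phase.

Last question: where does the step lead? One calculation reports a 6.1 kcal/mol reaction energy in electronic energy between the minima at the two ends of the path at B3LYP-D3(BJ)/def2-SVP in the gas phase. The other reports a -2.1 kcal/mol reaction energy in electronic energy between the minima at the two ends of the path at ωB97M-V/def2-TZVP//B3LYP-D3(BJ)/def2-SVP in the gas phase. The blind forecast of -20.0 kcal/mol for the reaction energy in electronic energy between the minima at the two ends of the path at ωB97M-V/def2-TZVP//B3LYP-D3(BJ)/def2-SVP in the gas phase was 17.9 kcal/mol too low.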